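Two bonds are at stake in `N#C[C:6]#[N+:2][CH-:8][C:5]1=[C:3]([CH3:4])CCC1>>N#C/[CH:6]=[N:2]/[CH:8]=[C:5]1/CCC[C:3]1=[CH2:4]`: H4-C4 breaks and H4-C6 forms. As drawn, from left to right, this step is a [1,6] shift of hydrogen from a methyl group, cis to the dipole on the far carbon of the vinyl group, to the nitrile carbon of a C-vinyl nitrile ylide, giving a 2-azatriene. What are you looking at on the left? The reactant is `[CH3:4][C:3]1=[C:5]([CH-:8][N+:2]#[C:6]C#N)CCC1`, a five-membered carbon ring whose double bond joins C3 and C5. C3 carries the methyl group, with C4 as its carbon and H4 as one of its three hydrogens. C5 carries C8, a carbon with one hydrogen and the formal negative charge. C8 is bonded to N2, which holds the formal positive charge and a triple bond to C6, and C6 bears a cyano group and no hydrogen. Where does H4 end up? On C6: count along the chain from C4 to C6 and you pass C3, C5, C8 and N2. What is new in the product, `[CH2:4]=[C:3]1CCC/[C:5]1=[CH:8]/[N:2]=[CH:6]/C#N`? C4-C3 rises to a double bond, and C4 is now a methylene end on the ring. C5-C8 rises to a double bond, with C8 outside the ring. C3-C5 drops to a single bond. C6 now bears the former H4 beside the cyano group and has a double bond to N2, and both formal charges are gone. Gas phase, electronic energies, barriers from the reactant at its lowest located minimum; the geometries come from B3LYP-D3(BJ)/def2-SVP. This step's barrier reads 20.4 kcal/mol at M06-2X/def2-TZVP and 19.5 kcal/mol at ωB97M-V/def2-TZVP, a move by -0.9 kcal/mol. In its class 166 steps are computed alike, median move -1.0 kcal/mol; eight of ten moves range from -1.5 kcal/mol to -0.7 kcal/mol: this step lies inside that span. For a next step computed alike, put the ωB97M-V/def2-TZVP barrier at the M06-2X/def2-TZVP barrier plus the class's median, allowance 0.5 kcal/mol: of the steps counted, eight of ten or more bear that out. Left as it stands, this step's 20.4 kcal/mol at M06-2X/def2-TZVP lies 0.9 kcal/mol from its barrier at ωB97M-V/def2-TZVP; with the median added the sum reads 19.4 kcal/mol and misses by 0.1 kcal/mol: within the allowance. This step is one of the 166 steps counted.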